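How high is the barrier of this step, and which of its several numbers do I quote?

Let us read the structures as drawn, `Cl[C:9]([CH:8]=[C:4]=[O:3])=[O:10].CCO[C:1]#[CH:7]>>CCO[c:1]1[o:10][c:9](Cl)[cH:8][c:4](=[O:3])[cH:7]1`, and look at what sits on the reacting atoms. C9 carries a chlorine and is doubly bonded to O10. C8 carries a hydrogen and links C9 to the ketene carbon C4, which is doubly bonded to O3 and to C8. In the alkyne, C1 carries the ethoxy group, C7 carries a hydrogen, and the two are triply bonded. Two bonds form, O10-C1 and C4-C7. The product carries a six-membered ring.

The step drawn here, read from left to right, is a [4+2] cycloaddition of an alpha-oxoketene with an alkyne to a 4H-pyran-4-one.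

From these structures the forecaster reasoned that the ketene carbon C4 should be strongly electrophilic. It thought the ethoxy group should make C7 nucleophilic. It also reasoned that the chlorine and the second carbonyl should make the four-atom unit from O10 to C4 electron-poor, and that this should suit the electron-rich alkyne and keep the barrier low. Neither partner was expected to need much distortion. For the reaction energy, the forecaster reasoned that trading the ketene double bond and one alkyne pi bond for two new bonds should make the step strongly downhill. It expected the conjugated product ring to add further stabilisation through donation from the ring oxygen into the carbonyl.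

Now for the energies, all of which belong to one saddle point. Barriers are counted from the separated molecules; unless something else is named they are given in electronic energy, in the gas phase, at ωB97M-V/def2-TZVP//B3LYP-D3(BJ)/def2-SVP. The calculation finds a barrier in electronic energy above the separated molecules at ωB97M-V/def2-TZVP//B3LYP-D3(BJ)/def2-SVP in the gas phase that comes to 6.8 kcal/mol. The blind forecast of 11.0 kcal/mol for the barrier in electronic energy above the separated molecules at ωB97M-V/def2-TZVP//B3LYP-D3(BJ)/def2-SVP in the gas phase came out 4.2 kcal/mol too high.

Zero-point motion brings us to a barrier in electronic energy with zero-point energy above the separated molecules at ωB97M-V/def2-TZVP//B3LYP-D3(BJ)/def2-SVP in the gas phase that comes to 7.5 kcal/mol. The enthalpy of activation is the enthalpy difference between the saddle point and the separated molecules, which adds zero-point and thermal energy to the electronic energy. For this kind of energy we have a barrier in enthalpy above the separated molecules at ωB97M-V/def2-TZVP//B3LYP-D3(BJ)/def2-SVP in the gas phase that comes to 7.3 kcal/mol. Going from electronic energy to enthalpy at B3LYP-D3(BJ)/def2-SVP in the gas phase moves the barrier, counted from the separated molecules, by 0.5 kcal/mol, which counts as about the same.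

Free energy comes next, and its harmonic form gives a barrier in free energy (harmonic, 1 atm) above the separated molecules at ωB97M-V/def2-TZVP//B3LYP-D3(BJ)/def2-SVP in the gas phase that comes to 19.1 kcal/mol. Going from electronic energy to free energy (harmonic, 1 atm) at B3LYP-D3(BJ)/def2-SVP in the gas phase raises the barrier, counted from the separated molecules, by 12.3 kcal/mol. Treating the low modes after Grimme gives a barrier in free energy (low modes after Grimme, 1 atm) above the separated molecules at ωB97M-V/def2-TZVP//B3LYP-D3(BJ)/def2-SVP in the gas phase that comes to 20.3 kcal/mol. The standard state is the remaining choice, and the harmonic form there has a barrier in free energy (harmonic, 1 M) above the separated molecules at ωB97M-V/def2-TZVP//B3LYP-D3(BJ)/def2-SVP in the gas phase that comes to 17.3 kcal/mol. With the low modes after Grimme, the same choice has a barrier in free energy (low modes after Grimme, 1 M) above the separated molecules at ωB97M-V/def2-TZVP//B3LYP-D3(BJ)/def2-SVP in the gas phase that comes to 18.4 kcal/mol.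

Now to where the step leads. The path closes on a -54.3 kcal/mol reaction energy in electronic energy between the minima at the two ends of the path at ωB97M-V/def2-TZVP//B3LYP-D3(BJ)/def2-SVP in the gas phase. The geometry level gives a -56.4 kcal/mol reaction energy in electronic energy between the minima at the two ends of the path at B3LYP-D3(BJ)/def2-SVP in the gas phase. The step also has a -59.4 kcal/mol reaction energy in electronic energy between the separate, relaxed molecules of the two sides at ωB97M-V/def2-TZVP//B3LYP-D3(BJ)/def2-SVP in the gas phase. The blind forecast of -57.0 kcal/mol for the reaction energy in electronic energy between the separate, relaxed molecules of the two sides at ωB97M-V/def2-TZVP//B3LYP-D3(BJ)/def2-SVP in the gas phase came out 2.4 kcal/mol too high.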